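Student: Here is the step, `C[C:6]#[N+:5][N-:10]/[CH:7]=[C:3](/C1OCCO1)[CH3:9]>>C/[CH:6]=[N:5]/[N:10]=[CH:7]\[C:3](C1OCCO1)=[CH2:9]`: what changes in it, and what margin do I keep on a further step of its kind?

Tutor: H9-C6 is the bond to make and H9-C9 the bond to break. The step drawn here, read from left to right, is a [1,6] shift of hydrogen from a methyl group, cis to the dipole on the far carbon of the vinyl group, to the nitrile carbon of an N-vinyl nitrile imine, giving an azine. This shift is one of two rival steps of this nitrile imine, and this calculation does not show it to beat the other, ring closure to a 4H-pyrazole.

Start on the left. The reactant is the nitrile imine: C6 carries a methyl group and is joined to N5 by a triple bond, N5 bears the formal plus charge, and N10 bears the formal minus charge. N10 is bonded to N5 on one side and to C7 on the other. C7 carries one hydrogen and is double-bonded to C3. C3 bears two groups: the methyl carbon C9, which holds H9 and two further hydrogens, and a five-membered ring with two oxygen atoms, attached through the ring carbon between those oxygens.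

On the right stands the azine, with the formal charges gone from both nitrogens. H9 leaves C9 and passes to C6, which now carries the former H9, its methyl group and a double bond to N5. C9 is a methylene end: C9-C3 rises to a double bond. C7-N10 rises to a double bond as well, and C3-C7 drops to a single bond. N5-C6 is drawn triple on the left and double on the right.

The geometries come from B3LYP-D3(BJ)/def2-SVP and stay the same at both levels; by reaction energy is meant the difference between the reactant and the product, each at its lowest located minimum; the energies are electronic, in the gas phase. This step's reaction energy reads -20.1 kcal/mol at M06-2X/def2-TZVP and -23.5 kcal/mol at ωB97M-V/def2-TZVP: the reaction energy shifts by -3.4 kcal/mol. For this class (99 counted steps), the shift has a median of -3.7 kcal/mol, eight of ten from -5.1 kcal/mol to -2.9 kcal/mol; not among those counted, this step lies inside that span. With a further step of this class in hand, the estimate of the reaction energy at ωB97M-V/def2-TZVP is the value at M06-2X/def2-TZVP less 3.7 kcal/mol; 1.4 kcal/mol is the margin, that span's farthest reach from its median; such a margin covers the move from one level to the other and says nothing of the error left at the second. Applied to this step, the rule turns -20.1 kcal/mol into -23.8 kcal/mol (less 3.7 kcal/mol); the value computed at ωB97M-V/def2-TZVP is -23.5 kcal/mol, a gap of 0.3 kcal/mol, inside the margin; if the 3.7 kcal/mol is left out, the gap comes to 3.4 kcal/mol.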